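The first thought on seeing the structures goes to the whole change as drawn, `C[N:7]([OH:8])[CH:3]([OH:4])[N:2](C)C>>C[N:7]([N:2](C)C)[CH:3]=[O:4].[OH2:8]`. In the reactant, C3 carries the hydroxyl oxygen O4 with its proton H4 and the dimethylamino nitrogen N2. C3 is also bonded to N7, which bears a methyl group and the hydroxyl oxygen O8. In the products, N2 stands on N7, C3 has a double bond to O4, and H4 has joined O8 in a molecule of water. Two bonds form, N7-N2 and O8-H4, and three break, C3-N2, O4-H4 and N7-O8.

The forecaster pictured the dimethylamino group shifting from carbon to the neighbouring nitrogen, while the hydroxyl oxygen would leave N7 with the proton taken from O4. It reasoned that the expulsion of the leaving group and the new carbonyl bond at C3 would drive the shift. Such a shift should demand a cyclic transition state, with the migrating nitrogen bridging two centres and the leaving oxygen only partly detached. With no second water molecule to assist, the forecaster reasoned that the proton transfer through a tight ring and the weakening of the nitrogen-oxygen bond would make the step costly. The lone pair on N2 should help by pushing into the bridging position. The forecaster argued that the methyl groups on N7 and N2 would be mild donors, but it thought that they would leave the intrinsic cost of the ring in place. The forecaster expected the N7-N2 bond to be partly made at the transition state and the O8-H4 bond to be still stretched. The forecaster reasoned that bond breaking and bond making would balance, so the transition state should lie midway along the path.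

For the cost of the step, what follows is electronic energy at ωB97M-V/def2-TZVP on geometries from B3LYP-D3(BJ)/def2-SVP in the gas phase wherever nothing else is named, with each barrier counted from the minimum at the reactant end of the path. For this one step, the barrier in electronic energy above the minimum at the reactant end of the path in the gas phase, always with the saddle point and the minima on both sides as optimised at B3LYP-D3(BJ)/def2-SVP, comes to 46.5 kcal/mol at B3LYP-D3(BJ)/def2-SVP, 56.9 kcal/mol at M06-2X/def2-TZVP and 53.8 kcal/mol at ωB97M-V/def2-TZVP. The blind forecast of 52.0 kcal/mol for the barrier in electronic energy above the minimum at the reactant end of the path at ωB97M-V/def2-TZVP//B3LYP-D3(BJ)/def2-SVP in the gas phase was 1.8 kcal/mol too low, which counts as a hit. The step as a whole comes out with a reaction energy of -28.0 kcal/mol in electronic energy between the minima at the two ends of the path at ωB97M-V/def2-TZVP//B3LYP-D3(BJ)/def2-SVP in the gas phase.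

The geometry of the saddle point comes next. The new nitrogen-nitrogen contact in the optimised structure has N7-N2 at 2.13 Å at the transition state, and the path ends with N7-N2 at 1.40 Å at the product end of the path. The blind forecast of 1.95 Å for N7-N2 at the transition state was 0.18 Å too short. For the bond that completes the water molecule, the saddle point has O8-H4 at 1.10 Å, and the path ends with O8-H4 at 0.98 Å at the product end of the path. The blind forecast of 1.25 Å for O8-H4 at the transition state was 0.15 Å too long. The three breaking bonds start from C3-N2 at 1.43 Å at the reactant end of the path, O4-H4 at 0.97 Å and N7-O8 at 1.44 Å. At the saddle point they stand at C3-N2 at 1.47 Å at the transition state, O4-H4 at 1.40 Å and N7-O8 at 2.00 Å.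

Lengths are one measure of change, and a second one comes next. By bond order is meant the Wiberg bond order in the IAO basis, by charge the IAO charge, at B3LYP-D3(BJ)/def2-SVP. In the two forming bonds the calculation has an N7-N2 bond order of 0.34 at the transition state and an O8-H4 bond order of 0.57. The three breaking bonds carry a C3-N2 bond order of 0.88, an O4-H4 bond order of 0.29 and an N7-O8 bond order of 0.41. Around C3, the saddle point shows a C3-O4 bond order of 1.21 and a C3-N7 bond order of 0.86. Set side by side, the bond order of C3-N2 at the transition state, 0.88, is larger than that of O4-H4, 0.29, and the bond order of O4-H4 at the transition state, 0.29, is smaller than that of N7-O8, 0.41.

The charges on three atoms can then be followed. The atom O4 starts with a charge of -0.54 e on O4 at the reactant end of the path and reaches a charge of -0.65 e on O4 at the transition state. The atom O8 starts with a charge of -0.48 e on O8 at the reactant end of the path and reaches a charge of -0.56 e on O8 at the transition state. The atom N2 starts with a charge of -0.23 e on N2 at the reactant end of the path and reaches a charge of -0.15 e on N2 at the transition state.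

How far each bond has come is the remaining question. N7-N2 stands at 31% of its change in bond order, and O8-H4 stands at 71% of its change in bond order. C3-N2 stands at 14% of its change in bond order, while N7-O8 stands at 56% of its change in bond order. O4-H4 stands at 72% of its change in bond order. For the proton H4, along the path O4-H4 and O8-H4 change together, and at the transition state, O4-H4 and O8-H4 are about equally far along. Along the path N7-O8 changes before C3-N2, and along the path C3-N2 lags behind N7-N2. For the step as a whole, along the path the bonds change in one stage, with a synchronicity of 0.73 at the transition state. On average the several forming and breaking bonds stand at 49% of their change in bond order at the transition state. The blind forecast that the transition state would be central holds: the transition state is central.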